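I read the two reactants as drawn. One is `CC(O)[CH:11]=[CH2:1]`: a terminal alkene, C1 the methylene end, C11 the inner alkene carbon, and next to C11 a carbinol carbon that bears a methyl group and a hydroxyl group. The other is `C[C:9](=O)[OH:10]`: C9 is the carbonyl carbon, with a methyl group, a doubly bonded oxygen and the hydroxyl oxygen O10 on it.

Now the fork. Channel 1 is `CC(O)[CH:11]=[CH2:1].C[C:9](=O)[OH:10]>>CC(O)[CH:11]([OH:10])[CH2:1][C:9](C)=O`. C1-C9 forms. C11-O10 forms. C9-O10 breaks. C11-C1 drops to a single bond. The reacting atoms form a ring of four atoms at the saddle point, and the product side is one molecule.

Channel 2 is `C[C:9](O)=[O:4].C=[CH:11][CH:3](C)[OH:5]>>C[CH:3]=[O:5].C=[CH:11][C:9](C)(O)[OH:4]`. It uses other atoms of the same pair. C11-C9 forms and H5-O4 forms. C3-C11 breaks and O5-H5 breaks. C3-O5 rises to a double bond, C9-O4 drops to a single bond. Here the ring has six atoms. Two molecules result, `CC=O` and `C=CC(C)(O)O`.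

What would one expect without numbers? The forecaster reasoned that a four-atom ring would force poor orbital overlap. It reasoned that no hydrogen would be there to relay charge in channel 1, and that the neighbouring groups would do nothing much to help. For channel 2 the forecaster pictured a six-atom ring with a proton relay, and it thought that the hydroxyl group would let the carbinol carbon turn into a carbonyl carbon. The forecaster expected that channel 2 would have the lower barrier, by a wide gap.

I fix the convention: what follows is electronic energy at B3LYP-D3/TZVP in the gas phase wherever nothing else is named, with each barrier counted from the separate reactants, each as the data set optimised it on its own. The energies are the RGD1 data set's own, at B3LYP-D3/TZVP; the set assigned each saddle point to its reaction with a trained classifier and reports no path followed from any of them at a DFT level; bond orders and charges are ours, at B3LYP-D3(BJ)/def2-SVP on the data set's geometries. On which barrier lies where, the blind forecast that channel 2 would have the lower barrier does not hold: the barrier in electronic energy at B3LYP-D3/TZVP in the gas phase (above the separate reactants, each as the data set optimised it on its own) on channel 1, 46.4 kcal/mol, is lower than that on channel 2, 49.4 kcal/mol. As to the size of the gap: the blind forecast of 20.0 kcal/mol for the gap by which channel 2 would lie below the other, both barriers taken in electronic energy at B3LYP-D3/TZVP in the gas phase (above the separate reactants, each as the data set optimised it on its own), came out 23.0 kcal/mol too large.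

I go to the saddle points one by one. One more convention for that: by bond order is meant the Wiberg bond order in the IAO basis, by charge the IAO charge, at B3LYP-D3(BJ)/def2-SVP on the data set's geometries. The optimised four-atom ring has C1-C9 at 1.82 Å and C11-O10 at 2.06 Å and C9-O10 at 1.65 Å at the transition state of channel 1. On the two forming bonds: at the transition state of channel 1, C1-C9 is further along than C11-O10. Against the breaking bond, at the transition state of channel 1, C9-O10 is less advanced than C1-C9. The charges around this ring come to 0.47 e on C9 at the transition state of channel 1, -0.58 e on O10 and -0.36 e on C1.

Next the six-atom ring. The calculation finds C11-C9 at 1.74 Å and H5-O4 at 1.27 Å and C3-C11 at 1.84 Å and O5-H5 at 1.13 Å at the transition state of channel 2. I ask about the new carbon-carbon bond beside the one that breaks: at the transition state of channel 2, C11-C9 is further along than C3-C11. Beside the proton's new bond, C11-C9 is further along than H5-O4 at the transition state of channel 2. The two breaking bonds side by side: at the transition state of channel 2, O5-H5 and C3-C11 are about equally far along. The carbonyl carbon carries 0.46 e on C9 at the transition state of channel 2, with -0.54 e on O4 and -0.18 e on C11.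

Where does each saddle point sit between its two sides? In the calculation the transition state is central in both channels.

The product sides remain. Here the reaction energy in electronic energy at B3LYP-D3/TZVP in the gas phase (between the molecules of the two sides, each as the data set optimised it on its own) on channel 2, 8.8 kcal/mol, is higher than that on channel 1, -15.6 kcal/mol.

Last, what can be said of the outcome. No winner is named among these channels: the data set holds further channels from this reactant that are not told here. For the two told here, the barrier in electronic energy at B3LYP-D3/TZVP in the gas phase (above the separate reactants, each as the data set optimised it on its own) of channel 2 lies 3.0 kcal/mol above that of channel 1.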